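Question: in the step `C[C:1](=O)[O:6]/[CH:8]=[CH:3]\[CH:4]=[N:2]\C(F)(F)F>>C[C:1](=O)[N:2](C(F)(F)F)/[CH:4]=[CH:3]\[CH:8]=[O:6]`, which bonds change, and what barrier does the calculation give? C1 is the carbonyl carbon of an acetyl group: it bears a methyl group and a carbonyl oxygen, and its third bond goes to O6. O6 links C1 to C8, making the reactant an enol ester. At the other end of the chain, N2 is an imine nitrogen that bears a trifluoromethyl group and is double-bonded to C4. Between the two ends, C8 and C3 share a carbon-carbon double bond, C3 and C4 share a single bond, and each of C8, C3 and C4 carries one hydrogen. As drawn, from left to right, this step is a 1,5-shift of an acyl group from oxygen to nitrogen. O6-C1 breaks and N2-C1 forms. Along the chain, N2-C4 drops to a single bond, C4-C3 rises to a double bond, C3-C8 drops to a single bond, and C8-O6 rises to a double bond. The product is an amide: N2 now bears the acetyl group, the trifluoromethyl group and C4, and C8 is an aldehyde carbon with O6 as its carbonyl oxygen. Barriers from the reactant at its lowest located minimum, in electronic energy, in the gas phase, on geometries optimised at B3LYP-D3(BJ)/def2-SVP. 22.3 kcal/mol at M06-2X/def2-TZVP, 20.4 kcal/mol at ωB97M-V/def2-TZVP: this step's barrier moves by -1.9 kcal/mol between the two. Over 146 steps of the class, computed alike, that change has a median of -0.9 kcal/mol; its middle eight tenths run from -1.8 kcal/mol to -0.5 kcal/mol: this step lies under the lower end of that span. What carries over to a next step computed alike is the barrier at M06-2X/def2-TZVP plus the class's median, with an allowance of 0.9 kcal/mol, as an estimate of the barrier at ωB97M-V/def2-TZVP: of the steps counted, eight of ten or more bear that out. Taken as it is, this step's barrier at M06-2X/def2-TZVP misses the one at ωB97M-V/def2-TZVP by 1.9 kcal/mol; the class's median added gives a sum of 21.4 kcal/mol, 1.0 kcal/mol away: outside the allowance. This step is one of the 146 steps counted.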